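Question: for the addition of `C=C/C=C/Br` to `O=C1C=CC(=O)C(Cl)=C1`, state what the step does and how its computed barrier depends on the level at which the energy is evaluated.

Answer. Begin with the groups on the reacting atoms. In the labelled diene `Br/[CH:7]=[CH:2]/[CH:8]=[CH2:1]`, C7 carries the bromine, while C1 is an unsubstituted methylene end; C2 and C8 are the two inner carbons of the chain. In the labelled quinone `O=C1C=C(Cl)C(=O)[CH:6]=[CH:3]1`, C3 and C6 are the two carbons of the ring double bond that bears only hydrogens, and each of them stands next to a carbonyl group. The chlorine sits on the other double bond of that ring, which takes no part in the step. The carbonyl carbon next to C6 is the one that is also bonded to the chlorine-bearing carbon.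

The whole change is `Br/[CH:7]=[CH:2]/[CH:8]=[CH2:1].O=C1C=C(Cl)C(=O)[CH:6]=[CH:3]1>>O=C1C=C(Cl)C(=O)[C@@H:6]2[C@H:7](Br)[CH:2]=[CH:8][CH2:1][C@H:3]12`. Two bonds form, C1-C3 and C7-C6. C8-C2 rises to a double bond. C1-C8 drops to a single bond, C2-C7 drops to a single bond, and C3-C6 drops to a single bond. In the product `O=C1C(Cl)=CC(=O)[C@H:3]2[CH2:1][CH:8]=[CH:2][C@@H:7](Br)[C@@H:6]12` the bromine-bearing C7 is therefore joined to C6, and the methylene C1 to C3. At the saddle point the reacting atoms form a ring of six atoms, and the approach is endo.

The saddle point and the minima on both sides were optimised at B3LYP-D3(BJ)/def2-SVP in the gas phase; every other level enters as a single point on those structures. How high is the barrier, and how far does the number differ between these levels? As to the convention, what follows is electronic energy at B3LYP-D3(BJ)/def2-SVP in the gas phase wherever nothing else is named, with each barrier counted from the separated molecules.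

The shifts come before the barriers, starting with the change of basis set alone. Set against B3LYP-D3(BJ)/def2-SVP, B3LYP-D3(BJ)/6-31G(d)//B3LYP-D3(BJ)/def2-SVP moves the barrier, counted from the separated molecules, by 0.2 kcal/mol, which counts as about the same, both in electronic energy in the gas phase. Next is a level with another name in both parts. Set against B3LYP-D3(BJ)/def2-SVP, ωB97M-V/def2-TZVP//B3LYP-D3(BJ)/def2-SVP raises the barrier, counted from the separated molecules, by 7.3 kcal/mol, both in electronic energy in the gas phase. The third level shares the basis set of the second. Set against B3LYP-D3(BJ)/def2-SVP, ωB97X-D/def2-TZVP//B3LYP-D3(BJ)/def2-SVP raises the barrier, counted from the separated molecules, by 9.2 kcal/mol, both in electronic energy in the gas phase.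

Now the barriers themselves, in the same order of levels. The reference value for this saddle point is a 6.2 kcal/mol barrier in electronic energy above the separated molecules at B3LYP-D3(BJ)/def2-SVP in the gas phase. The single point with the other small basis set yields a 6.3 kcal/mol barrier in electronic energy above the separated molecules at B3LYP-D3(BJ)/6-31G(d)//B3LYP-D3(BJ)/def2-SVP in the gas phase. For the next level the calculation finds a 13.5 kcal/mol barrier in electronic energy above the separated molecules at ωB97M-V/def2-TZVP//B3LYP-D3(BJ)/def2-SVP in the gas phase. The remaining single point comes out as a 15.4 kcal/mol barrier in electronic energy above the separated molecules at ωB97X-D/def2-TZVP//B3LYP-D3(BJ)/def2-SVP in the gas phase.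

What does the step release at each of the four levels? On the geometry's own level the result is a reaction energy in electronic energy between the separate, relaxed molecules of the two sides at B3LYP-D3(BJ)/def2-SVP in the gas phase that comes to -44.1 kcal/mol. The second level has a reaction energy in electronic energy between the separate, relaxed molecules of the two sides at B3LYP-D3(BJ)/6-31G(d)//B3LYP-D3(BJ)/def2-SVP in the gas phase that comes to -42.8 kcal/mol. The third single point leads to a reaction energy in electronic energy between the separate, relaxed molecules of the two sides at ωB97M-V/def2-TZVP//B3LYP-D3(BJ)/def2-SVP in the gas phase that comes to -44.4 kcal/mol. The fourth closes the answer with a reaction energy in electronic energy between the separate, relaxed molecules of the two sides at ωB97X-D/def2-TZVP//B3LYP-D3(BJ)/def2-SVP in the gas phase that comes to -42.1 kcal/mol.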